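`c1ccc(CSC[C:9](c2c[nH]c3ccccc23)=[O:5])cc1.[FeH2:4]<-1<-2(<-[P:2](C)(CC[NH:3]2CC[P:6]1(C)C)C)<-[C-]#[O+]`

A: The organic partner is a ketone. C9 carries O5, a carbon of the nitrogen-bearing ring of an indole, and a methylene carbon that leads through sulfur and a second methylene carbon to a phenyl ring. It meets an iron complex that carries two hydrogens on the metal, H4a and H4b. `c1ccc(CSC[C:9](c2c[nH]c3ccccc23)=[O:5])cc1.[FeH2:4]<-1<-2(<-[P:2](C)(CC[NH:3]2CC[P:6]1(C)C)C)<-[C-]#[O+]>>[FeH+:4]<-1<-2(<-[C-]#[O+])<-[P:6](CC[NH:3]2CC[P:2]1(C)C)(C)C.c1ccc(CSC[C@@H:9](c2c[nH]c3ccccc23)[O-:5])cc1`

B: The neural network potential OrbMol v2 provided the energies and coordinates. What sits on the metal?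

A: The ligands on Fe4 at the start include carbon monoxide and an amine pincer with two dimethylphosphino arms. Two-carbon bridges join N3 to P2 and to P6, and each bridge closes a ring through Fe4. Nitrogen N3 also carries H3. In the drawing an arrow marks a bond for which the ligand gives both electrons.

B: Which atoms move?

A: As the drawing has it, C9-H4b forms while Fe4-H4b breaks. The drawn end puts a negative charge on O5 and a positive charge on Fe4. The indole, the sulfur and the phenyl ring stay bonded as at the start.

B: What kind of step is that?

A: The drawing shows a hydride transfer from iron to a carbonyl carbon, which gives an ion pair.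

B: How do the drawn molecules lie in the first minimum?

A: At the start the two drawn molecules make up a single complex.

B: And what spin does the complex take?

A: The complex was taken as a singlet throughout.

B: Where does H4b stand at the transition state?

A: C9-H4b measures 1.61 Å in the transition state. At the saddle point Fe4-H4b comes to 1.64 Å.

B: Does O5 meet H3 on the way?

A: O5···H3 is 1.81 Å at the saddle point, and N3-H3 measures 1.03 Å at the saddle. At the transition state O5-C9 measures 1.26 Å.

B: Does Fe4 keep H4a and its pincer?

A: Fe4-H4a measures 1.55 Å at the transition state. At the saddle point Fe4-N3 comes to 2.07 Å. At the transition state Fe4-P2 stands at 2.17 Å, and at the saddle point Fe4-P6 stands at 2.19 Å.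

B: What is there in the second minimum?

A: The step ends at an ion pair, in which O5 is held by H3 on N3. Though it is not drawn, at the end H4b is still held by Fe4 as well. Bond lengths at the start and the end are left out, as too few were checked.

B: And the energies?

A: OrbMol v2 approximates ωB97M-V/def2-TZVPD; a small network taught at that level on like steps corrected its electronic energies. The electronic energies include no zero-point energy, while a hydrogen moves in this step. Gas-phase electronic energy is meant, counted from the starting minimum. The path crosses a saddle point 7.3 kcal/mol above the start. The start is one located arrangement of the partners, in one conformer, which need not be the lowest. The end lies 4.6 kcal/mol above the start.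

B: The ion pair then faces a return barrier of 2.7 kcal/mol. In one direction, forward or back, the barrier is near the error of the method.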